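`CC(=O)[CH:9]=[N+:1]=[N-:3].Clc1ccccc1C[C:2]#[CH:8]`

Start with what hangs on the reacting atoms. C9 carries an acetyl group and one hydrogen, and it is bonded to N1, with N3 as the terminal nitrogen of the diazo unit. As drawn, N1 has the plus charge and N3 the minus charge. The alkyne has a terminal carbon, C8, with its hydrogen, and an inner carbon, C2, which carries a methylene group. That methylene leads to a benzene ring, and the neighbouring ring carbon holds a chlorine.

The reaction as drawn is `CC(=O)[CH:9]=[N+:1]=[N-:3].Clc1ccccc1C[C:2]#[CH:8]>>CC(=O)[C@H:9]1[N:1]=[N:3][C:2](Cc2ccccc2Cl)=[CH:8]1`. The step drawn here, read from left to right, is a 1,3-dipolar cycloaddition of a diazo compound to an alkyne.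

Reading the two sides against each other, two bonds form: C9-C8 and N3-C2. The carbon with the acetyl group pairs with the terminal alkyne carbon, and the terminal nitrogen pairs with the carbon that holds the methylene group. In the drawn product, C9, N1, N3, C2 and C8 make a five-membered ring, and the formal charges are gone. C9-N1 drops to a single bond. C8-C2 stands as a double bond in that ring, where the alkyne had a triple one. C9 keeps its acetyl group and its hydrogen, and it now has four different neighbours.

For what comes next, bond orders are Wiberg bond orders in the IAO basis and charges are IAO charges. Energies are given in electronic energy at B3LYP-D3(BJ)/def2-SVP in the gas phase and a barrier is counted from the complex of the two partners, unless something else is named.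

Watch C9-C8 and N3-C2 on the path: at 25% of the stretch of the path in which the bonds change, the electronic energy at B3LYP-D3(BJ)/def2-SVP in the gas phase is 19.7 kcal/mol above the complex of the two partners, with C9-C8 at 2.29 Å (bond order 0.23), N3-C2 at 2.33 Å (0.20).

Where does the transition state lie? The transition state is reached at 32% of the stretch of the path in which the bonds change. In the optimised structure the reacting atoms form a ring of five atoms, and the carbonyl group on C9 is s-trans, with its oxygen on the side of its bond to C9 away from the double bond C9-N1.

How high is the climb to that structure? The calculation gives a barrier of 20.4 kcal/mol at B3LYP-D3(BJ)/def2-SVP in the gas phase, in electronic energy, above the complex of the two partners, beside a barrier of 22.6 kcal/mol at ωB97M-V/def2-TZVP//B3LYP-D3(BJ)/def2-SVP in the gas phase, in electronic energy, above the complex of the two partners.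

How far have the two new bonds come by then? The two forming bonds have made 27% of their change in bond order at the transition state, on average: by that measure (under 40% early, over 60% late) it is early; where it lies on the way, in per cent of the stretch, is another measure. The path has a single stage.

Now look at C9-C8 and N3-C2 again: at 96% of the stretch of the path in which the bonds change, the electronic energy at B3LYP-D3(BJ)/def2-SVP in the gas phase is 32.4 kcal/mol below the complex of the two partners, with C9-C8 at 1.54 Å (bond order 0.99), N3-C2 at 1.60 Å (0.96). The path goes on beyond the point at 96% of that stretch: the energy there is still 10.1 kcal/mol above the minimum at the product end of the path. The step has a -42.5 kcal/mol reaction energy at B3LYP-D3(BJ)/def2-SVP in the gas phase, in electronic energy, between the minima at the two ends of the path.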